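Question: for the addition of `C=C(C)C` to `CC1CC1N`, which gives `C=CCC(N)C(C)(C)C`, what did a forecast made from the structures alone say about the barrier, about two breaking bonds and about the position of the transition state, and what does the calculation say on each item?

The forecaster could see the drawn structures, the list of bonds that change, and the method and medium of the calculation. It saw no energy, no length and no bond order. The labelled reaction is `C[C:5](C)=[CH2:1].N[CH:7]1C[CH:2]1[CH3:3]>>C[C:5](C)([CH3:1])[CH:7](N)C[CH:2]=[CH2:3]`. Read off the drawing, the alkene carries two methyl groups on C5, and C1 is its methylene end. The other reactant is a three-membered ring in which C7 bears the amino group and C2 bears the methyl group whose carbon is C3 and one of whose hydrogens is H3. Between reactants and product, C1-H3 forms and C5-C7 forms. C3-H3 breaks, and the ring bond C7-C2 breaks. C2-C3 rises to a double bond, and C5-C1 drops to a single bond. The product is a single open-chain molecule with a terminal alkene.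

The forecaster pictured the ring bond as taking the part that an alkene normally plays in a hydrogen-transfer addition. It reasoned that the amino group on C7 would feed electron density into the breaking ring bond and that this would ease the barrier. The forecaster argued that a strong bond from carbon to hydrogen and a bond between two carbons would both have to be stretched, so the barrier was expected to stay high for a thermal step of this type. It thought that opening the small ring and trading a pi bond for a sigma bond (a mistaken tally, as the step leaves the numbers of pi and sigma bonds unchanged) should make the product the more stable side, and that this should pull the transition state somewhat toward the reactants. For C3-H3 the forecaster expected a clear elongation with the hydrogen still closer to C3 than to C1. For C7-C2 it expected a stretch clearly beyond a ring bond but short of a complete break. Weighing these, the forecaster judged that the transition state would be central.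

The saddle point and the energies are the RGD1 data set's: electronic energies at B3LYP-D3/TZVP in the gas phase, each side as the set optimised it, each molecule on its own. The set assigned the saddle point to this reaction with a trained classifier and reports no path followed from it at a DFT level. Bond orders (Wiberg, IAO basis) and IAO charges are ours, at B3LYP-D3(BJ)/def2-SVP on the set's geometries.

At the saddle point the reacting atoms form a ring of six atoms. For the bond that gives up the hydrogen, the optimised structure has C3-H3 at 1.52 Å at the transition state, and the forecast of 1.33 Å for C3-H3 was 0.19 Å too short. The receiving side of the same hydrogen shows C1-H3 at 1.30 Å. The guess that the hydrogen would still be closer to C3 than to C1 did not hold. The ring bond comes next, with C7-C2 at 2.07 Å. On that length, the forecast of 1.95 Å for C7-C2 was 0.12 Å too short, which counts as a hit. The new bond between the two molecules stands with C5-C7 at 2.71 Å.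

The bond orders tell how much of each change is present in this one picture. C3-H3 has made 63% of its change in bond order, and C1-H3 has made 59% of its change in bond order. C7-C2 has made 58% of its change in bond order, and C5-C7 has made 28% of its change in bond order. Over all of them, the four forming and breaking bonds have made 52% of their change in bond order on average. As to where the saddle point lies between the two sides, the blind forecast that the transition state would be central holds: the saddle point is central.

The energies remain. The calculation finds a reaction energy that comes to -27.7 kcal/mol. For the way back there is a reverse barrier above the product that comes to 87.2 kcal/mol. In the forward direction the saddle point has a barrier of 59.5 kcal/mol above the separate reactants; the blind forecast of 43.0 kcal/mol for the barrier was 16.5 kcal/mol too low. A second calculation, at the more reliable ωB97M-V/def2-TZVP//B3LYP-D3(BJ)/def2-SVP and with each molecule at its lowest located minimum, gives this step a forward barrier of 71.6 kcal/mol.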